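What must be settled before anyone can speak about this ring opening? Begin with what the two paths share. Both start from a four-membered ring, `CO[C@@:6]1(C)[CH:4]=[CH:2][C:9]1=O`, that holds a ketone, a ring double bond and one carbon carrying a methoxy group and a methyl group. In the labels of the reaction, C9 is the ketone carbon, C6 carries the methoxy and methyl groups, and C2 and C4 are the two carbons of the ring double bond. On both paths C9-C6 breaks, C9-C2 rises to a double bond, C4-C6 rises to a double bond and C2-C4 drops to a single bond. Either way the ring is gone, and an open chain ends in a ketene.

A list of bonds therefore leaves the fork unmarked. What separates the paths is the name of the new alkene at C4-C6. On the E-alkene path, `CO[C@@:6]1(C)[CH:4]=[CH:2][C:9]1=O>>CO/[C:6](C)=[CH:4]/[CH:2]=[C:9]=O`, the methoxy group and the ketene chain stand on opposite sides of C4-C6; on the Z-alkene path, `CO[C@:6]1(C)[CH:4]=[CH:2][C:9]1=O>>CO/[C:6](C)=[CH:4]\[CH:2]=[C:9]=O`, they stand on one side. The two starting rings are drawn as mirror images, but either enantiomer can take either path.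

Several things are open. How far has C9-C6 gone at each transition state? How high is each barrier? Do the two products differ in energy?

Judging the breaking bond takes a scale, and here bond orders are Wiberg bond orders in the IAO basis, at B3LYP-D3(BJ)/def2-SVP. Along the E-alkene path, C9-C6 stands at 58% of its change in bond order at the E-alkene transition state. Along the Z-alkene path, C9-C6 stands at 57% of its change in bond order at the Z-alkene transition state.

Now the heights. Two numbers are needed, and a sceptic will ask first whether they share a zero. They do: barriers are counted from the reactant at its lowest located minimum; unless something else is named they are given in electronic energy, in the gas phase, at ωB97M-V/def2-TZVP//B3LYP-D3(BJ)/def2-SVP. Which path does the calculation favour, and by how much? In the computed energies, the E-alkene path is favoured over the Z-alkene path, of the paths computed, and going from the Z-alkene path to the E-alkene path lowers the barrier in electronic energy above the reactant at its lowest located minimum at ωB97M-V/def2-TZVP//B3LYP-D3(BJ)/def2-SVP in the gas phase by 8.4 kcal/mol, from 36.0 kcal/mol to 27.6 kcal/mol.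

That gap invites a closer look at the two saddle points. Has the breaking bond reached different stages at them? Set side by side, the share of its change in bond order that C9-C6 has made at the Z-alkene transition state, 57%, and that at the E-alkene transition state, 58%, are about the same. Where on the reaction path do the saddle points stand? In the calculation, the transition state is central in both paths.

What of the products, weighed against the reactant? Here the reaction energy in electronic energy between the separate, relaxed molecules of the two sides at ωB97M-V/def2-TZVP//B3LYP-D3(BJ)/def2-SVP in the gas phase on the Z-alkene path, -5.8 kcal/mol, and that on the E-alkene path, -5.6 kcal/mol, are about the same.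

One check remains for a sceptic: the same two transition states, read at the level used for the geometries. The barrier in electronic energy above the reactant at its lowest located minimum at B3LYP-D3(BJ)/def2-SVP in the gas phase on the Z-alkene path, 31.1 kcal/mol, is higher than that on the E-alkene path, 23.3 kcal/mol.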